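Take the bonds that have to be made and broken in `O=[C:6]1[CH:8]=[CH:4][C@:5]1(F)C(F)F>>O=[C:6]=[CH:8]/[CH:4]=[C:5](/F)C(F)F`, and take them by label. What has to break? C6-C5 breaks: it is the ring bond between the carbonyl carbon and the carbon that bears the fluorine and the difluoromethyl group. What has to form? Nothing new: the step joins no pair of atoms that were unbonded, so you go from one molecule to one molecule with the same atoms in it.

Now walk around the ring with me. The reactant is a ring of four carbon atoms: C6, C8, C4 and C5. C6 carries the oxygen as a carbonyl group. C8 and C4 each carry one hydrogen and share the ring's double bond. C5 carries the fluorine and the difluoromethyl group and has no hydrogen.

Once the ring is open, what becomes of its two ends? Each end is left one bond short, and the atoms between them settle that. C6-C8 rises to a double bond. C6 then has two double bonds, one to oxygen and one to C8, and that is a ketene unit. C4-C5 rises to a double bond, which gives C5 its fourth bond. C8-C4 drops to a single bond. Count the bonds at C8 and at C4 and you find four at each.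

What do you hold at the end? You hold `O=[C:6]=[CH:8]/[CH:4]=[C:5](/F)C(F)F`, an open chain of four carbons with the ketene unit at one end and a carbon-carbon double bond at the other. C5 is a stereocentre in the reactant and a double-bond carbon in the product. In the product as drawn, C8 and the fluorine stand on opposite sides of C4-C5, and the difluoromethyl group stands on the same side as C8.

No structure was relaxed in a solvent: each number there rests on single points at the gas-phase geometries and is set against the gas phase; energies are electronic, at B3LYP-D3(BJ)/def2-SVP, the barrier counted from the minimum at the reactant end of the path; 0.5 kcal/mol or less counts as about the same. For this ring opening the calculation gives a barrier of 21.6 kcal/mol in the gas phase. The oxygen stays on C6 from one end of the step to the other. In acetonitrile the conductor-like model raises the barrier by 1.8 kcal/mol and SMD raises it by 2.1 kcal/mol. In toluene the conductor-like model raises the barrier by 1.0 kcal/mol and SMD raises it by 1.2 kcal/mol. Of the two solvents in the conductor-like model, acetonitrile gives the higher barrier, by 0.8 kcal/mol. The charges are IAO charges. The labelled atoms are the four ring carbons of the reactant, C6, C8, C4 and C5: C6-C5 breaks, C6-C8 and C4-C5 rise to double bonds, and C8-C4 drops to a single bond. The labelled atoms bear about as much charge, whatever its sign, at the transition state as at the reactant end of the path. Take 100 steps computed alike whose labelled atoms bear about as much charge, signs aside, at the transition state: acetonitrile in the conductor-like model lowers the barrier in 51 of them, leaves it about the same in 33 and raises it in 16; this step is among the 16 with the higher barrier; in SMD acetonitrile raises this step's barrier.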